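Student: What happens to the barrier of this four-membered ring closure when the hydroxy group on the carbonyl carbon is exchanged for an amino group?

Start with the drawings. The alkene partner is `N/[CH:8]=[CH:3]\N` in both reactions, with one amino group on C3 and one on C8. The carbonyl partner is `C[C:6](O)=[O:5]` in the hydroxy member and `C[C:6](N)=[O:5]` in the amino member. C6 carries a methyl group, the doubly bonded O5 and the group that varies. The change sits directly on an atom that receives a new bond. In each reaction C6-C8 forms and O5-C3 forms, a ring of four atoms closes, and the product of the hydroxy member is `CC1(O)OC(N)C1N`.

From the structures alone, a forecaster reasoned that the alkene carbon would attack C6 as a nucleophile. The forecaster argued that the barrier should depend on how electrophilic C6 is. It reasoned that nitrogen would give its lone pair to the carbonyl group more readily than oxygen would, so that C6 should be the poorer electrophile with the amino group attached. The forecaster thought that the hydroxy member would also give up less stabilization on the way to the transition state.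

Before any energy, a convention: energies are given in electronic energy at ωB97M-V/def2-TZVP//B3LYP-D3(BJ)/def2-SVP in the gas phase, unless something else is named, and a barrier is counted from the complex of the two partners. On the order of the two barriers, the blind forecast that the hydroxy member would have the lower barrier holds: the barrier in electronic energy above the complex of the two partners at ωB97M-V/def2-TZVP//B3LYP-D3(BJ)/def2-SVP in the gas phase for the amino member, 47.0 kcal/mol, is higher than that for the hydroxy member, 42.7 kcal/mol. For the difference the calculation gives a plain figure: the barrier in electronic energy above the complex of the two partners at ωB97M-V/def2-TZVP//B3LYP-D3(BJ)/def2-SVP in the gas phase of the hydroxy member lies 4.3 kcal/mol below that of the amino member. On the size of the gap, the blind forecast of 4.0 kcal/mol for the gap by which the hydroxy member would lie below the other, both barriers taken in electronic energy above the complex of the two partners at ωB97M-V/def2-TZVP//B3LYP-D3(BJ)/def2-SVP in the gas phase, came out 0.3 kcal/mol too small, which counts as a hit.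

Now look at the two transition states. A note on terms comes beforehand: the bond orders are of Wiberg's kind, in the IAO basis, at B3LYP-D3(BJ)/def2-SVP. The varied group stands on C6, and the bond to ask about at once is C6-C8. In the calculation C6-C8 is further along than O5-C3 at the transition state of the hydroxy member, and C6-C8 is further along than O5-C3 at the transition state of the amino member. Set side by side, the two members are about the same in the C6-C8 distance, the share of its change in bond order that C6-C8 has made and the share of its change in bond order that O5-C3 has made, all at the transition state. According to the calculation, the transition state is central in both members. The end of the step is the next thing to check, and there the calculation finds that the reaction energy in electronic energy between the minima at the two ends of the path at ωB97M-V/def2-TZVP//B3LYP-D3(BJ)/def2-SVP in the gas phase for the amino member, 9.0 kcal/mol, and that for the hydroxy member, 9.8 kcal/mol, are about the same. That leaves the contact between oxygen and carbon, where the calculation finds that O5-C3 at the transition state of the amino member, 2.40 Å, is longer than that bond at the transition state of the hydroxy member, 2.34 Å. Does the O5-C3 distance at the transition state go along with the barrier here?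

In this pair the lower barrier in electronic energy above the complex of the two partners at ωB97M-V/def2-TZVP//B3LYP-D3(BJ)/def2-SVP in the gas phase goes with the shorter O5-C3 distance at the transition state.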